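What changes in the bonds in the step `S(C[C@@H](C(=O)N[C@H](C(O)=O)[C@H]1O[C@H]([C@@H]([C@@H]1O)O)n1ccc([nH]c1=O)=O)N)c1c[c:7]c(cn1)OC[CH:9]=[CH2:2]>>[C@@H]1(O[C@H]([C@@H]([C@@H]1O)O)n1ccc(=O)[nH]c1=O)[C@H](NC(=O)[C@H](CSc1c[c:7]2c(OC[C@@H:9]2[CH2:2])cn1)N)C(O)=O`, and how high is its barrier?

C9-C7 forms, and no bond is drawn as breaking. C2-C9 turns into a single bond. As drawn, the step is an attack of an aryl radical on an allyl group that closes a five-membered ring. In the drawn reactant, C7 is a carbon of a pyridine ring and carries the unpaired electron. The ring carbon next to C7 bears the ether oxygen, and that oxygen is joined through a methylene group to C9. C9 is doubly bonded to C2, the terminal methylene carbon of the allyl group. A sulfur substituent sits on another ring carbon, and none of its atoms is a reacting atom. In the drawn product, C7 and C9 are bonded, and the unpaired electron stands on C2, outside the new ring.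

Two questions arise from these structures. How close are C9 and C7 in the transition structure? And how far has the double bond between C2 and C9 changed there? The optimised transition state has a C9-C7 distance of 2.33 Å at the transition state, set beside C9-C7 measuring 1.52 Å at the end of the path. For the other bond, the structures show a C2-C9 distance of 1.33 Å at the path's reactant end, C2-C9 at 1.34 Å in the transition structure and C2-C9 at 1.48 Å at the path's end.

What is the barrier, and where does the step end? Now the energies: gas-phase electronic energy is meant, counted from the reactant-side minimum. The geometries and energies were computed with a neural network potential, OrbMol v2. The step has a barrier that comes to 2.4 kcal/mol. For its balance, the computation returns a -33.9 kcal/mol reaction energy from the first minimum to the last. The path was followed from one initial conformer. The potential was built to copy ωB97M-V/def2-TZVPD.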